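A: Start with the reactant, `C=[C:1]=[C:9](N)[CH:6](O)[CH:4]=O`. C1 is the middle carbon of an allene, C9 is the allene end that carries the amino group, and C6 hangs on C9 with a hydroxyl group and the formyl carbon C4.

B: And the product?

A: `C=[C:1]([CH:4]=O)/[C:9](N)=[CH:6]\O`. The formyl group now sits on C1. So C1-C4 forms and C6-C4 breaks. Written out whole: `C=[C:1]=[C:9](N)[CH:6](O)[CH:4]=O>>C=[C:1]([CH:4]=O)/[C:9](N)=[CH:6]\O`.

B: The formyl carbon moves from C6 across C9 to C1. What happens to the two bonds of C9 that it passes over?

A: In the drawings C9-C1 drops to a single bond and C9-C6 rises to a double bond. The terminal methylene end of the allene keeps its double bond to C1, and C6 ends as an enol carbon.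

B: Which atoms make up the reacting ring at the saddle point?

A: C1, C9, C6 and C4, a ring of four atoms.

B: Then how high is the climb for such a shift? State the convention before the number.

A: The convention is this: barriers are counted from the minimum at the reactant end of the path; unless something else is named they are given in electronic energy, in the gas phase, at ωB97M-V/def2-TZVP//B3LYP-D3(BJ)/def2-SVP. For this reaction the calculation finds a barrier of 46.8 kcal/mol in electronic energy above the minimum at the reactant end of the path at ωB97M-V/def2-TZVP//B3LYP-D3(BJ)/def2-SVP in the gas phase.

B: And the balance between the two ends?

A: The path closes with a reaction energy of -13.8 kcal/mol in electronic energy between the minima at the two ends of the path at ωB97M-V/def2-TZVP//B3LYP-D3(BJ)/def2-SVP in the gas phase.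

B: Now step back. What could somebody have said from related reactions alone? What defines the group, and over what is it counted?

A: Both points can be said plainly.

What makes these reactions one class: C1-C4 forms, C6-C4 breaks, and C9-C6 and C9-C1 change their bond order; one reactant molecule; the RGD1 data set, computed anew at B3LYP-D3(BJ)/def2-SVP. Nothing else is shared by rule. The numbers of the class are counted over 55 of the reactions of this class from the RGD1 data set that we have computed anew, each with a path of our own that joins its two ends.

B: Where does its middle lie?

A: The anchor is a median barrier of the class of 66.0 kcal/mol in electronic energy above the minimum at the reactant end of the path.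

B: That count includes our case. How does the estimate stand once it is taken out?

A: For the barrier, the class card's estimate of 66.2 kcal/mol for the barrier in electronic energy above the minimum at the reactant end of the path at ωB97M-V/def2-TZVP//B3LYP-D3(BJ)/def2-SVP in the gas phase, made without this reaction, came out 19.4 kcal/mol too high.

B: How good is this way of estimating across the set itself?

A: Tested on its own members, the card shows a mean absolute error of 13.1 kcal/mol for the card's own estimate of the barrier in electronic energy (the median of the other members), each member left out in turn.

B: On to geometry. Where do the forming and breaking bonds stand at the saddle points of the set?

A: For the forming bond the count has a median C1-C4 length of 1.96 Å at the transition states of the class and a 10th-percentile C1-C4 length of 1.73 Å. For the breaking bond it has a median C6-C4 length of 1.94 Å, between a 10th-percentile C6-C4 length of 1.76 Å and a 90th-percentile C6-C4 length of 2.33 Å.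

B: And the length estimates for our own reaction?

A: For the forming bond, the class card's estimate of 1.98 Å for C1-C4 at the transition state, made without this reaction, came out 0.10 Å too long. For the breaking bond, the class card's estimate of 1.96 Å for C6-C4 at the transition state, made without this reaction, came out 0.12 Å too long.

B: How do the two computed distances compare, and where on the path is the saddle point?

A: In the optimised structure C1-C4 at the transition state, 1.88 Å, is longer than C6-C4, 1.84 Å, and the saddle point is central.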